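Which of the two new bonds in `C1CC1[N+:8](=[CH2:4])[O-:6].C[C:5](C)=[N:9]CC#N>>C[C:5]1(C)[CH2:4][N:8](C2CC2)[O:6][N:9]1CC#N` comes on first? As drawn, from left to right, this step is a 1,3-dipolar cycloaddition of a nitrone to an imine. This way round is one of two ways in which these two partners could add; calculation alone does not settle which way such partners take in an experiment. Read the drawing with care. Partner A is `[CH2:4]=[N+:8]([O-:6])C1CC1`, which bears C4, O6 and N8, and partner B is `C[C:5](C)=[N:9]CC#N`, which bears C5 and N9. C4 is a methylene end doubly bonded to N8, which also carries O6 and the cyclopropyl group. C5 carries two methyl groups and is doubly bonded to N9, which carries the cyanomethyl group. In the drawn product, C4-C5 forms and O6-N9 forms, C4-N8 drops to a single bond, and C5-N9 drops to a single bond. The new ring of the product is five-membered.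

Three things have to be known: does anything stand between the two sides, how far has each bond come at the saddle point, and what does the passage cost? Is there an intermediate on the way? The path runs in one stage. The transition state in question is exo. How long are the two new bonds there? The optimised structure has lengths of 1.83 Å for C4-C5 and 2.20 Å for O6-N9 at the transition state. For comparison, the path ends with C4-C5 measuring 1.56 Å at the product end of the path and O6-N9 measuring 1.51 Å.

The charges are IAO charges and the bond orders are of Wiberg's kind, in the IAO basis, at B3LYP-D3(BJ)/def2-SVP. How far has each new bond come by this second measure? The bond order of C4-C5 at the transition state, 0.61, is larger than that of O6-N9, 0.32. C4-C5 stands at 64% of its change in bond order at the transition state, and O6-N9 stands at 36% of its change in bond order. And the two drawn double bonds? The saddle point holds C4-N8 with a bond order of 1.20 and C5-N9 with a bond order of 1.33. Where does that place the saddle point between the two ends? The transition state is central, and on average the two forming bonds stand at 50% of their change in bond order at the transition state. Which bond comes on first, then? Along the path C4-C5 changes before O6-N9.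

What does the passage cost? Unless something else is named, an energy here is an enthalpy at ωB97M-V/def2-TZVP on geometries from B3LYP-D3(BJ)/def2-SVP in the gas phase and a barrier is counted from the separated molecules. The calculation gives a 24.0 kcal/mol barrier in enthalpy above the separated molecules at ωB97M-V/def2-TZVP//B3LYP-D3(BJ)/def2-SVP in the gas phase. What does it take to bend each partner into shape? The electronic distortion energy of partner B at B3LYP-D3(BJ)/def2-SVP in the gas phase, 22.2 kcal/mol, is larger than that of partner A, 19.6 kcal/mol. And where does the step end? Its end lies at a 3.7 kcal/mol reaction energy in enthalpy between the separate, relaxed molecules of the two sides at ωB97M-V/def2-TZVP//B3LYP-D3(BJ)/def2-SVP in the gas phase.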